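In `C[B:1](C)[O:5][CH:3]=[CH2:9].c1coc(C[CH:2]=[O:6])n1>>C[B:1](C)[O:6][C@@H:2](Cc1ncco1)[CH2:9][CH:3]=[O:5]`, the bonds to be made are C9-C2 and B1-O6, and the bond to be broken is O5-B1. The step drawn here, read from left to right, is an aldol addition of a boron enolate to an aldehyde over a ring of six in which boron passes from the enolate's oxygen to the aldehyde's. On the left stand two molecules. The boron enolate has a boron atom, B1, bearing two methyl groups and bonded to O5; O5 is bonded to C3, which carries one hydrogen and a double bond to C9, a methylene end. The aldehyde has its carbonyl carbon C2 doubly bonded to O6 and carrying one hydrogen and a methylene group. That methylene group links C2 to an oxazole ring, a ring of five atoms, at the ring carbon between the ring oxygen and the ring nitrogen. On the right stands one molecule, an aldehyde with its carbonyl group at C3: C3-O5 rises to a double bond, C9-C3 drops to a single bond, and O6-C2 drops to a single bond. C9 is a methylene group between C3 and C2. C2 is a stereocentre, drawn with one defined configuration, and bears hydrogen, O6, C9 and the methylene group leading to the oxazole ring. O6 carries B1 with its two methyl groups. One set of geometries, optimised at B3LYP-D3(BJ)/def2-SVP, serves both levels; a reaction energy is the difference between the separate, relaxed molecules of the two sides; all energies are electronic energies in the gas phase. For this step the calculation gives a reaction energy of -30.8 kcal/mol at B3LYP-D3(BJ)/def2-SVP and of -25.2 kcal/mol at B3LYP-D3(BJ)/def2-TZVP: the reaction energy shifts by +5.6 kcal/mol. Over 70 counted steps of this class, shifts run from +4.2 kcal/mol to +5.8 kcal/mol in eight cases of ten, with a median of +5.0 kcal/mol; this step is among those counted and lies inside that span. As to a further step of the class, add 5.0 kcal/mol to the value at B3LYP-D3(BJ)/def2-SVP, and the result estimates that step's reaction energy at B3LYP-D3(BJ)/def2-TZVP, allowing 0.8 kcal/mol (how far that span reaches from its median); such a margin covers the move from one level to the other and says nothing of the error left at the second. On this step: -30.8 kcal/mol plus 5.0 kcal/mol gives -25.8 kcal/mol, against -25.2 kcal/mol at B3LYP-D3(BJ)/def2-TZVP; the two values lie 0.6 kcal/mol apart, inside the margin; the rule aside, 5.6 kcal/mol separates the value at B3LYP-D3(BJ)/def2-SVP from the value at B3LYP-D3(BJ)/def2-TZVP.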